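`C[O-:1].C[CH:2](C)[F:8]`

Let me start with the bonds. O1-C2 forms. C2-F8 breaks. That is the whole list of changes, and I write the reaction out to keep the labels in view: `C[O-:1].C[CH:2](C)[F:8]>>C[O:1][CH:2](C)C.[F-:8]`.

Now the structures. The methoxide `C[O-:1]` carries the formal negative charge on O1. The other partner is `C[CH:2](C)[F:8]`. Its C2 holds two methyl groups, one hydrogen and F8. On the product side I have the ether `C[O:1][CH:2](C)C` and fluoride `[F-:8]`. The negative charge starts on O1 and ends on F8. C2 is the one atom that takes part in both changes.

I set down my questions and leave them open. Where on the path does the transition state lie? How high is the barrier? Do the two bonds change in the same moment, or one and then the other?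

I need conventions for what comes next. For the bonds, by bond order is meant the Wiberg bond order in the IAO basis, by charge the IAO charge. For the energies, energies are given in electronic energy at B3LYP-D3(BJ)/ma-def2-SVP (with p functions on hydrogen) in a conductor-like polarizable continuum model of acetonitrile, unless something else is named, and a barrier is counted from the complex of the two partners; the geometries were optimised in that medium too.

Now I walk the path from the reactant end. I look at C2 and its two contacts, the oxygen on one hand and the fluorine on the other. In the calculation, at 2% of the stretch of the path in which the bonds change the electronic energy at B3LYP-D3(BJ)/ma-def2-SVP (with p functions on hydrogen) in a conductor-like polarizable continuum model of acetonitrile is 8.8 kcal/mol above the complex of the two partners, with O1-C2 at 2.57 Å (bond order 0.04), C2-F8 at 1.49 Å (0.74).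

That is one position fixed. I move on. The next thing to look at is the top of the profile, and the same two distances and bond orders there. Where is it? The computed path answers: the transition state comes at 39% of the stretch of the path in which the bonds change. I look at C2 again at that place, where at 39% of the stretch of the path in which the bonds change the electronic energy at B3LYP-D3(BJ)/ma-def2-SVP (with p functions on hydrogen) in a conductor-like polarizable continuum model of acetonitrile is 19.4 kcal/mol above the complex of the two partners, with O1-C2 at 2.20 Å (bond order 0.29), C2-F8 at 1.88 Å (0.39).

The reader can set the two points side by side; I move on to position. How does the saddle point stand when I go by the bonds themselves? Here judged by how far the bond changes have come, the transition state is central.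

Next, the barrier. The path's own level yields a 19.4 kcal/mol barrier in electronic energy above the complex of the two partners at B3LYP-D3(BJ)/ma-def2-SVP (with p functions on hydrogen) in a conductor-like polarizable continuum model of acetonitrile. A single-point energy on the same geometries comes out as a 21.6 kcal/mol barrier in electronic energy above the complex of the two partners at ωB97M-V/def2-TZVP//B3LYP-D3(BJ)/ma-def2-SVP (with p functions on hydrogen) in a conductor-like polarizable continuum model of acetonitrile.

Does the profile have any pause in it? By the calculation, the path runs in one stage.

One question is left, the sequence of the two changes. I take each bond at its own midpoint. For the breaking bond, C2-F8 reaches half of its change at 37% of the stretch of the path in which the bonds change. For the forming bond, O1-C2 reaches half of its change at 54% of that stretch. As for the sequence, along the path C2-F8 changes before O1-C2.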